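We have four bonds to settle in `COc1cccc([Se:5]C)c1.C[C:7](=[O:1])[O:2][OH:8]>>COc1cccc([Se@:5](C)=[O:8])c1.C[C:7]([OH:1])=[O:2]`: Se5-O8 forms, H8-O1 forms, O8-H8 breaks and O8-O2 breaks.

The step drawn here, read from left to right, is an oxidation of a selenide to the selenoxide by a peracid.

Let us go through the drawing slowly. Se5 carries a methyl group and the ring with the methoxy group, and on the right it holds O8 as well. O8 starts out between O2 and H8, and H8 ends up on O1. On the right, too, C7-O1 drops to a single bond and O2-C7 rises to a double bond.

The saddle point and the minima on both sides are optimised at B3LYP-D3(BJ)/def2-SVP in gas phase, and every other level on our board is a single point on those geometries. Two questions stand open. How high is the barrier at the level of the geometries, and how far does the number differ when we change the level?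

The level is B3LYP-D3(BJ)/def2-SVP in the gas phase, the energies are given in electronic energy and a barrier is counted from the complex of the two partners, unless something else is named. The calculation gives a 9.5 kcal/mol barrier above the complex of the two partners, in electronic energy at B3LYP-D3(BJ)/def2-SVP in the gas phase. For the step as a whole we write down a -38.8 kcal/mol reaction energy between the minima at the two ends of the path, in electronic energy at B3LYP-D3(BJ)/def2-SVP in the gas phase.

Now we keep the functional and change the basis set. On those structures we now have an 8.0 kcal/mol barrier above the complex of the two partners, in electronic energy at B3LYP-D3(BJ)/def2-TZVP//B3LYP-D3(BJ)/def2-SVP in the gas phase. The step as a whole comes to a -44.0 kcal/mol reaction energy between the minima at the two ends of the path, in electronic energy at B3LYP-D3(BJ)/def2-TZVP//B3LYP-D3(BJ)/def2-SVP in the gas phase. Going from B3LYP-D3(BJ)/def2-SVP to B3LYP-D3(BJ)/def2-TZVP//B3LYP-D3(BJ)/def2-SVP, in electronic energy in the gas phase, lowers the barrier, counted from the complex of the two partners, by 1.5 kcal/mol.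

Next we change the functional and go back to the basis set we began with. The board now carries a 13.0 kcal/mol barrier above the complex of the two partners, in electronic energy at PBE0-D3(BJ)/def2-SVP//B3LYP-D3(BJ)/def2-SVP in the gas phase. Beside it we put a -38.9 kcal/mol reaction energy between the minima at the two ends of the path, in electronic energy at PBE0-D3(BJ)/def2-SVP//B3LYP-D3(BJ)/def2-SVP in the gas phase. Going from B3LYP-D3(BJ)/def2-SVP to PBE0-D3(BJ)/def2-SVP//B3LYP-D3(BJ)/def2-SVP, in electronic energy in the gas phase, raises the barrier, counted from the complex of the two partners, by 3.5 kcal/mol.

We make the same change of basis set once more. Computed this way, the step has an 11.9 kcal/mol barrier above the complex of the two partners, in electronic energy at PBE0-D3(BJ)/def2-TZVP//B3LYP-D3(BJ)/def2-SVP in the gas phase. Next to that goes a -43.8 kcal/mol reaction energy between the minima at the two ends of the path, in electronic energy at PBE0-D3(BJ)/def2-TZVP//B3LYP-D3(BJ)/def2-SVP in the gas phase. Going from B3LYP-D3(BJ)/def2-SVP to PBE0-D3(BJ)/def2-TZVP//B3LYP-D3(BJ)/def2-SVP, in electronic energy in the gas phase, raises the barrier, counted from the complex of the two partners, by 2.4 kcal/mol.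

Two levels remain, each with a functional of its own. What do they give for the same saddle point? We write a 20.4 kcal/mol barrier above the complex of the two partners, in electronic energy at M06-2X/6-31G(d)//B3LYP-D3(BJ)/def2-SVP in the gas phase. The full step stands at a -34.6 kcal/mol reaction energy between the minima at the two ends of the path, in electronic energy at M06-2X/6-31G(d)//B3LYP-D3(BJ)/def2-SVP in the gas phase. Going from B3LYP-D3(BJ)/def2-SVP to M06-2X/6-31G(d)//B3LYP-D3(BJ)/def2-SVP, in electronic energy in the gas phase, raises the barrier, counted from the complex of the two partners, by 10.9 kcal/mol.

The last entry on the board is a 17.3 kcal/mol barrier above the complex of the two partners, in electronic energy at ωB97X-D/def2-TZVP//B3LYP-D3(BJ)/def2-SVP in the gas phase. With it comes a -44.1 kcal/mol reaction energy between the minima at the two ends of the path, in electronic energy at ωB97X-D/def2-TZVP//B3LYP-D3(BJ)/def2-SVP in the gas phase. Going from B3LYP-D3(BJ)/def2-SVP to ωB97X-D/def2-TZVP//B3LYP-D3(BJ)/def2-SVP, in electronic energy in the gas phase, raises the barrier, counted from the complex of the two partners, by 7.8 kcal/mol.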